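Start with what the forecaster had in front of it, and what it lacked. It saw the structures, the bonds that change, the level and the medium, and it saw no number of the calculation. You can take the same seat. The labelled reactant is `CC(C)C[CH2:6][C:3](=O)[N:1]=[N+:2]=[N-:8]`, and the products are `CC(C)C[CH2:6][N:1]=[C:3]=O` and `[N:2]#[N:8]`. What can you read off the drawing? C3 is a carbonyl carbon that carries C6 of the alkyl chain on one side and the azide nitrogen N1 on the other. N1 is joined to N2, and N2 is joined to N8. On the product side C6 sits on N1, and N2 and N8 have left as dinitrogen. C6-N1 forms, while C6-C3 and N1-N2 break. C3-N1 rises to a double bond, and N2-N8 to a triple bond. None of this tells you how high the climb is or how the saddle point looks.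

What did the forecaster make of the climb? It reasoned that a carbon-carbon bond has to be broken on the way. It pictured the migrating carbon passing through a bridge between C3 and N1, with only partial bonding to each. It judged that a primary alkyl carbon would give poor support to the partial positive character in that bridge. The forecaster expected the barrier to sit in the range typical of thermal acyl azide decomposition.

And the geometry? The forecaster pictured C6 roughly midway between its origin and its destination. It expected C6-C3 to be stretched beyond a normal single bond. It expected C6-N1 to be a little longer than C6-C3, since it reasoned that carbon-nitrogen bond formation should lag slightly behind carbon-carbon cleavage. N1-N2 should be only partly broken at that point, with dinitrogen still attached. The forecaster reasoned that C6 would bridge with comparable partial bonds to both partners. It concluded that the transition state would be central.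

Now to the calculation, and to the energies. For everything that comes next, the level is ωB97M-V/def2-TZVP//B3LYP-D3(BJ)/def2-SVP in the gas phase and the energies are given in free energy (low modes after Grimme, 1 atm), unless something else is named; a barrier is counted from the reactant at its lowest located minimum. For the step as a whole the calculation finds a -64.7 kcal/mol reaction energy in free energy (low modes after Grimme, 1 atm) between the separate, relaxed molecules of the two sides at ωB97M-V/def2-TZVP//B3LYP-D3(BJ)/def2-SVP in the gas phase. And how high is the climb? On the geometries optimised at B3LYP-D3(BJ)/def2-SVP, the saddle point's and those of the minima on both sides, the barrier in free energy (low modes after Grimme, 1 atm) above the reactant at its lowest located minimum in the gas phase comes to 32.2 kcal/mol at B3LYP-D3(BJ)/def2-SVP, 37.5 kcal/mol at PBE0-D3(BJ)/def2-SVP, 27.9 kcal/mol at ωB97X-D/6-311+G(d,p), 29.1 kcal/mol at ωB97X-D/def2-TZVP and 23.8 kcal/mol at ωB97M-V/def2-TZVP. The blind forecast of 28.0 kcal/mol for the barrier in free energy (low modes after Grimme, 1 atm) above the reactant at its lowest located minimum at ωB97M-V/def2-TZVP//B3LYP-D3(BJ)/def2-SVP in the gas phase lies 4.2 kcal/mol over the calculated value.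

What does a continuum medium do to that climb? Going from the gas phase to a conductor-like polarizable continuum model of acetonitrile at B3LYP-D3(BJ)/def2-SVP, in electronic energy, lowers the barrier, counted from the reactant at its lowest located minimum, by 1.2 kcal/mol. Going from the gas phase to the SMD (solvation model based on density) continuum model of acetonitrile at B3LYP-D3(BJ)/def2-SVP, in electronic energy, moves the barrier, counted from the reactant at its lowest located minimum, by 0.7 kcal/mol, which counts as about the same.

Turn next to the saddle point, one bond at a time. The bond that opens begins with C6-C3 at 1.51 Å at the reactant end of the path. The optimised saddle point has C6-C3 at 1.59 Å at the transition state. The forecast of 1.90 Å for C6-C3 is 0.31 Å longer than the calculated value.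

What about the new bond? The same structure has C6-N1 at 2.18 Å. The forecast of 2.05 Å for C6-N1 is 0.13 Å shorter than the calculated value and counts as a hit. The path ends with C6-N1 at 1.44 Å at the product end of the path.

The remaining bond shows N1-N2 at 1.24 Å at the reactant end of the path and N1-N2 at 1.81 Å at the transition state.

Lengths are one measure and bond orders are another, and bond orders are Wiberg bond orders in the IAO basis and charges are IAO charges, at B3LYP-D3(BJ)/def2-SVP. At the saddle point you find a C6-N1 bond order of 0.16 at the transition state, a C6-C3 bond order of 0.78 and an N1-N2 bond order of 0.47. The two partial bonds to C6 are less alike than the forecaster expected, with C6-C3 the higher in bond order. Beside them stand a C3-N1 bond order of 1.45 and an N2-N8 bond order of 2.88. Put the two breaking bonds next to each other: the bond order of C6-C3 at the transition state, 0.78, is larger than that of N1-N2, 0.47.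

Now two atoms at the azide end. The path has N2 with a charge of 0.36 e at the reactant end of the path and N2 with a charge of 0.14 e at the transition state. Its neighbour comes with N1 with a charge of -0.32 e at the reactant end of the path and N1 with a charge of -0.25 e at the transition state.

How many stages are there? The path has a single stage. And in what sequence do the bonds move? Along the path N1-N2 changes before C6-N1, and along the path C6-C3 lags behind N1-N2.

How far has each bond come, then? C6-N1 stands at 16% of its change in bond order at the transition state. C6-C3 stands at 21% of its change in bond order. N1-N2 stands at 68% of its change in bond order. On average the three forming and breaking bonds stand at 35% of their change in bond order. The blind forecast that the transition state would be central does not hold: this is an early transition state.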